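`Fc1c(F)c(F)c([S@@:7]([CH2:6][CH:2]=[CH2:8])=[O:9])c(F)c1F`

At the reactant end of the path stands a sulfoxide. S7 carries the oxygen O9, a pentafluorophenyl ring and an allyl chain, and that chain is bound to sulfur through its methylene carbon C6. From C6 the chain runs to C2, and C2 is doubly bonded to the terminal carbon C8. The step as drawn is `Fc1c(F)c(F)c([S@@:7]([CH2:6][CH:2]=[CH2:8])=[O:9])c(F)c1F>>Fc1c(F)c(F)c([S:7][O:9][CH2:8][CH:2]=[CH2:6])c(F)c1F`. As drawn, from left to right, this step is a [2,3]-sigmatropic rearrangement of an allylic sulfoxide or selenoxide (the Mislow-Evans type).

Set side by side, the two structures show one bond that forms and one that breaks: C8-O9 forms, C6-S7 breaks. The chain thus changes its point of attachment, from C6 on sulfur to C8 on oxygen. The drawn double bond moves with it: C8-C2 drops to a single bond and C2-C6 rises to a double bond. S7-O9 drops to a single bond as well, and S7 on the right carries O9 and the ring alone. The ring with its five fluorine atoms is drawn alike on both sides. S7 is marked as a stereocentre on the left and bears no such mark on the right. Counted through S7, O9, C8, C2 and C6, the reacting atoms form a ring of five atoms at the transition state.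

The drawing leaves open where the saddle point stands, how high it lies, and in what order the two bonds change. For the numbers that follow, here the level is B3LYP-D3(BJ)/def2-SVP in the gas phase, energies are told in electronic energy and a barrier is measured from the minimum at the reactant end of the path, save where something else is named. In the same way, by bond order is meant the Wiberg bond order in the IAO basis, by charge the IAO charge.

The bonds to look at are C8-O9 and C6-S7. 1% into the stretch of the path in which the bonds change, the electronic energy at B3LYP-D3(BJ)/def2-SVP in the gas phase stands at 2.9 kcal/mol above the minimum at the reactant end of the path; C8-O9 is 2.69 Å long (bond order 0.05), C6-S7 is 1.96 Å long (0.73).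

Where does the transition state lie? The transition state lies at 49% of the stretch of the path in which the bonds change. Judged by how far the bond changes have come at the transition state, 44% on average (under 40% early, over 60% late), the transition state is central; the per cent of the stretch says where it lies on the way, which is another measure.

How high does that climb go? The calculation gives a barrier that comes to 11.0 kcal/mol in electronic energy above the minimum at the reactant end of the path at B3LYP-D3(BJ)/def2-SVP in the gas phase. Beside it stands a barrier that comes to 22.5 kcal/mol in electronic energy above the minimum at the reactant end of the path at ωB97M-V/def2-TZVP//B3LYP-D3(BJ)/def2-SVP in the gas phase.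

Do C8-O9 and C6-S7 change together or one after the other? Along the path C8-O9 lags behind C6-S7. C6-S7 is half changed at 42% of the stretch of the path in which the bonds change, while C8-O9 is half changed at 63% of that stretch. Along the path the bonds change in one stage.

C8 and O9 on one side, C6 and S7 on the other, are again the atoms to look at. 50% into the stretch of the path in which the bonds change, the electronic energy at B3LYP-D3(BJ)/def2-SVP in the gas phase stands at 11.0 kcal/mol above the minimum at the reactant end of the path; C8-O9 is 2.13 Å long (bond order 0.32), C6-S7 is 2.47 Å long (0.33). From the point at 50% of that stretch the energy has 25.4 kcal/mol yet to fall to the minimum at the product end of the path. The step has a -14.4 kcal/mol reaction energy in electronic energy between the minima at the two ends of the path at B3LYP-D3(BJ)/def2-SVP in the gas phase. A basis as small as def2-SVP describes oxidised sulfur poorly. This step's reaction energy is better taken from ωB97M-V/def2-TZVP, which on the same geometries gives -5.4 kcal/mol.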